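A chemist handed this step with only the drawings sees what the forecaster saw: two structures, the list of bonds that change, the level and the medium. The forecaster saw no number of the calculation, so it had no energy, length or charge to lean on.

Partner A is `C[C:9]#[N:5]`, which bears N5 and C9, and partner B is `C=[C:8](C)[NH:4]O`, which bears N4 and C8.

Start with the drawings. In partner B, N4 carries a hydroxyl group and a hydrogen and sits on C8, and C8 also bears a methyl group and a methylene end. In partner A, C9 bears a methyl group and is joined to N5 by a triple bond. The links then swap: N4-C8 breaks, N4-C9 forms and C8-N5 forms, and C9-N5 is a double bond in the product as drawn. So N4 ends up on C9 and N5 ends up on C8. The reacting atoms make a ring of four atoms at the transition state.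

The forecaster reasoned that this was one concerted exchange across the nitrile. The forecaster thought that orbital overlap in a four-center arrangement would be poor, so the step should pay dearly for it. It judged that N4 should be a reasonable nucleophile toward C9. The forecaster assumed that the methyl group on C9 would help N5 attack C8 and hurt N4 attacking C9, and it argued that these effects should roughly cancel. The forecaster concluded that the substituents would help only modestly. The forecaster pictured C8 taking on some cation character as N4 departed. It reasoned that N5 would deliver electron density to that same carbon at the same time. The forecaster argued that the four-center geometry would force both bond changes to be well along at the saddle. It guessed a figure for the barrier from what thermal four-center exchanges should cost. It guessed one length for the forming C8-N5 bond and one for the breaking N4-C8 bond, and it judged that the transition state would be central.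

Now for the energies of the step. What follows is electronic energy at ωB97M-V/def2-TZVP on geometries from B3LYP-D3(BJ)/def2-SVP in the gas phase wherever nothing else is named, with each barrier counted from the complex of the two partners. For the whole exchange the calculation has a -3.7 kcal/mol reaction energy in electronic energy between the minima at the two ends of the path at ωB97M-V/def2-TZVP//B3LYP-D3(BJ)/def2-SVP in the gas phase. For the climb in between it gives a barrier of 67.7 kcal/mol in electronic energy above the complex of the two partners at ωB97M-V/def2-TZVP//B3LYP-D3(BJ)/def2-SVP in the gas phase. The blind forecast of 52.0 kcal/mol for the barrier in electronic energy above the complex of the two partners at ωB97M-V/def2-TZVP//B3LYP-D3(BJ)/def2-SVP in the gas phase came out 15.7 kcal/mol too low.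

Next come the bonds at C8. The bond that breaks starts from an N4-C8 distance of 1.40 Å at the reactant end of the path. Next comes an N4-C8 distance of 1.57 Å at the transition state. The forecast of 1.95 Å for N4-C8 came out 0.38 Å too long.

The optimised structure has a C8-N5 distance of 2.00 Å for the new bond to the nitrile nitrogen. The forecast of 1.85 Å for C8-N5 came out 0.15 Å too short, which counts as a hit. Then comes a C8-N5 distance of 1.39 Å at the product end of the path. On the side of the nitrile carbon, the structure shows an N4-C9 distance of 1.53 Å at the transition state, then an N4-C9 distance of 1.38 Å at the product end of the path.

The motion across the saddle belongs to a single imaginary frequency of 462i cm-1. Of the stretching of the three forming and breaking bonds in the imaginary mode, C8-N5 makes up 80%.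

What about the electrons? The bond orders are of Wiberg's kind, in the IAO basis and the charges are IAO charges, at B3LYP-D3(BJ)/def2-SVP. Between the separate partners, the gap from the HOMO of partner A to the LUMO of partner B at B3LYP-D3(BJ)/def2-SVP, 9.8 eV, is larger than the gap from the HOMO of partner B to the LUMO of partner A at B3LYP-D3(BJ)/def2-SVP, 6.7 eV. Partner B has given up 0.20 e of charge at the transition state, and partner A has taken up 0.20 e of charge at the transition state. Atom by atom, N4 carries -0.16 e on N4 at the reactant end of the path, then 0.03 e on N4 at the transition state. The nitrile nitrogen carries -0.27 e on N5 at the reactant end of the path, then -0.41 e on N5 at the transition state.

How far has each bond come? The optimised structure carries N4-C9 with a bond order of 0.79, C8-N5 with a bond order of 0.40 and N4-C8 with a bond order of 0.80. Between the nitrile atoms stands C9-N5 with a bond order of 2.05. N4-C9 stands at 68% of its change in bond order. C8-N5 stands at 35% of its change in bond order. N4-C8 stands at 28% of its change in bond order. Over the whole exchange, the three forming and breaking bonds have made 44% of their change in bond order on average. As for where the transition state sits, the blind forecast that the transition state would be central holds: the saddle point is central.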